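Look first at the ring of atoms in which the bonds change, and take it from the reaction as drawn: `CC[C:2](/[CH:4]=[CH:9]\C)=[O:8].C[CH:1]=[CH2:5]>>CC[C:2]1=[CH:4][C@@H:9](C)[CH2:5][C@@H:1](C)[O:8]1`. As drawn, from left to right, this step is a hetero-Diels-Alder reaction of a heterodiene with an alkene. Which atoms make up that ring? At the saddle point, six reacting atoms form it: O8, C2, C4, C9, C5 and C1. What must change along it? Two bonds form, C9-C5 and O8-C1. C2-O8 drops to a single bond, C9-C4 drops to a single bond and C5-C1 drops to a single bond, while C4-C2 rises to a double bond. In the product you find a methyl group on C9, another on C1 and the ethyl group on C2. The saddle point is exo, with methyl as the reference group.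

Where was this structure found? The saddle point and the minima on both sides were optimised at B3LYP-D3(BJ)/def2-SVP, and every other level you meet here is a single point on those geometries. The level is B3LYP-D3(BJ)/def2-SVP in the gas phase, the energies are given in electronic energy and a barrier is counted from the separated molecules, unless something else is named. So what barrier does each level give? What reaction energy? And how far does each level stand from the starting value?

Your starting value is a barrier of 20.4 kcal/mol in electronic energy above the separated molecules at B3LYP-D3(BJ)/def2-SVP in the gas phase. Take the dispersion term away and you find a barrier of 29.0 kcal/mol in electronic energy above the separated molecules at B3LYP/def2-SVP//B3LYP-D3(BJ)/def2-SVP in the gas phase. Put it back and change the basis set, and the single point carries a barrier of 19.6 kcal/mol in electronic energy above the separated molecules at B3LYP-D3(BJ)/6-31G(d)//B3LYP-D3(BJ)/def2-SVP in the gas phase. Another functional on the original basis set brings a barrier of 19.0 kcal/mol in electronic energy above the separated molecules at PBE0-D3(BJ)/def2-SVP//B3LYP-D3(BJ)/def2-SVP in the gas phase. Next comes a barrier of 24.6 kcal/mol in electronic energy above the separated molecules at ωB97X-D/def2-SVP//B3LYP-D3(BJ)/def2-SVP in the gas phase. A new functional and a new basis set at once give you a barrier of 26.3 kcal/mol in electronic energy above the separated molecules at M06-2X/def2-TZVP//B3LYP-D3(BJ)/def2-SVP in the gas phase.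

Now turn to the product against the reactants, in the same sequence of levels. You begin from a reaction energy that comes to -30.6 kcal/mol in electronic energy between the separate, relaxed molecules of the two sides at B3LYP-D3(BJ)/def2-SVP in the gas phase. Then you have a reaction energy that comes to -24.1 kcal/mol in electronic energy between the separate, relaxed molecules of the two sides at B3LYP/def2-SVP//B3LYP-D3(BJ)/def2-SVP in the gas phase. The change of basis set brings a reaction energy that comes to -30.6 kcal/mol in electronic energy between the separate, relaxed molecules of the two sides at B3LYP-D3(BJ)/6-31G(d)//B3LYP-D3(BJ)/def2-SVP in the gas phase. Next stands a reaction energy that comes to -39.1 kcal/mol in electronic energy between the separate, relaxed molecules of the two sides at PBE0-D3(BJ)/def2-SVP//B3LYP-D3(BJ)/def2-SVP in the gas phase. After it you read a reaction energy that comes to -35.9 kcal/mol in electronic energy between the separate, relaxed molecules of the two sides at ωB97X-D/def2-SVP//B3LYP-D3(BJ)/def2-SVP in the gas phase. The sequence closes with a reaction energy that comes to -32.2 kcal/mol in electronic energy between the separate, relaxed molecules of the two sides at M06-2X/def2-TZVP//B3LYP-D3(BJ)/def2-SVP in the gas phase.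

How far, then, does each barrier lie from your starting value? Take the dispersion term again: at B3LYP-D3(BJ)/def2-SVP, in electronic energy, the D3(BJ) dispersion term lowers the barrier, counted from the separated molecules, by 8.6 kcal/mol. As for the basis set, in electronic energy in the gas phase, the change from B3LYP-D3(BJ)/def2-SVP to B3LYP-D3(BJ)/6-31G(d)//B3LYP-D3(BJ)/def2-SVP moves the barrier, counted from the separated molecules, by 0.8 kcal/mol: the two values count as about the same. Turn to the next functional: in electronic energy in the gas phase, the change from B3LYP-D3(BJ)/def2-SVP to PBE0-D3(BJ)/def2-SVP//B3LYP-D3(BJ)/def2-SVP lowers the barrier, counted from the separated molecules, by 1.4 kcal/mol. The one after it is your next case: in electronic energy in the gas phase, the change from B3LYP-D3(BJ)/def2-SVP to ωB97X-D/def2-SVP//B3LYP-D3(BJ)/def2-SVP raises the barrier, counted from the separated molecules, by 4.2 kcal/mol. And for the final level, in electronic energy in the gas phase, the change from B3LYP-D3(BJ)/def2-SVP to M06-2X/def2-TZVP//B3LYP-D3(BJ)/def2-SVP raises the barrier, counted from the separated molecules, by 5.9 kcal/mol.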